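The step `[H]/[N:9]=[C:2](/C)O.C[C:3](O)([OH:7])[CH2:4]O>>C[C:3](O)=[O:7].C[C:2](O)([NH2:9])[CH2:4]O` carries a methyl group and a hydroxyl group on each of its carbons C2 and C3. By its class are meant the steps of two public data sets, computed anew, that share its pattern of bonds formed, broken and changed in order between the same elements. One reactant, `[H]/[N:9]=[C:2](/C)O`, is the imidic acid tautomer of acetamide: C2 has three neighbours as drawn, namely the methyl group, the hydroxyl group and N9, to which it is joined by a double bond. N9 bears one hydrogen atom. The other reactant, `C[C:3](O)([OH:7])[CH2:4]O`, is the hydrate of hydroxyacetone. Its C3 has four neighbours as drawn: the methyl group, an unlabelled hydroxyl group, O7, which bears H7, and C4. C4 is a methylene carbon with a hydroxyl group of its own. Neither C2 nor C3 bears a hydrogen atom, and all four species are drawn without formal charges. Two bonds form and two break. C4-C3 breaks and C2-C4 forms, so the hydroxymethyl group passes from C3 to C2. H7-O7 breaks and N9-H7 forms, so H7 passes from oxygen to nitrogen. C3-O7 rises to a double bond, and C2-N9 drops to a single bond. At the saddle point the reacting atoms form a ring of six atoms, running through C2, C4, C3, O7, H7 and N9 and back to C2. The products are `C[C:3](=[O:7])O`, which is acetic acid, with C3 now bearing a doubly bonded O7, and `C[C:2]([NH2:9])(O)[CH2:4]O`, in which C2 now bears the hydroxymethyl group and N9 has become an amino group. Gas phase, electronic energies, barriers from the separated molecules; the geometries come from B3LYP-D3(BJ)/def2-SVP. This step's barrier is 62.5 kcal/mol at B3LYP/def2-SVP and 54.4 kcal/mol at B3LYP-D3(BJ)/def2-SVP: it moves by -8.1 kcal/mol. For that change the class's median is -6.7 kcal/mol over 130 steps computed alike; eight of ten lie between -8.1 kcal/mol and -5.5 kcal/mol; this step lies at the lower edge of that span. Add the class's median to a barrier at B3LYP/def2-SVP: in eight of ten or more of these steps the sum lay within 1.4 kcal/mol of the barrier at B3LYP-D3(BJ)/def2-SVP; on a next step of the class allow for as much. On this step itself 62.5 kcal/mol with the median added gives 55.8 kcal/mol, 1.4 kcal/mol from the 54.4 kcal/mol at B3LYP-D3(BJ)/def2-SVP: within that allowance; without the median added the miss is 8.1 kcal/mol; this step is itself among the 130 steps counted.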